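`C[CH:4]([NH:3][N:7]=O)[CH3:5]`

An isopropyl group and a nitroso group sit on one nitrogen, N3, in the nitrosamine on the left of `C[CH:4]([NH:3][N:7]=O)[CH3:5]>>[H]/[N:3]=[CH:4]/C.O=[N:7][CH3:5]`. By its class are meant the steps of two public data sets, computed anew, that share its pattern of bonds formed, broken and changed in order between the same elements. The third substituent on N3 is a hydrogen. The isopropyl group is joined to N3 through its methine carbon, C4, which bears one hydrogen and two methyl groups. Only one of these methyl groups takes part as drawn, the one with the carbon labelled C5; the other is a spectator and stays on C4. N7 is the nitroso nitrogen: it has a single bond to N3, a double bond to its oxygen, and no hydrogen. No formal charge stands on any atom, and no ring is drawn on either side of the arrow. One molecule gives two. Two bonds break and one forms. C4-C5 breaks, which takes the labelled methyl group off the isopropyl carbon. N3-N7 breaks, which parts the two nitrogens. C5-N7 forms, and C4-N3 rises to a double bond. No bond to hydrogen or to oxygen forms or breaks as drawn. At the saddle point the reacting atoms C4, C5, N7 and N3 form a ring of four atoms. What is new on the right is an imine, `[H]/[N:3]=[CH:4]/C`, in which N3 now bears its hydrogen and a double bond to carbon, and nitrosomethane, `[CH3:5][N:7]=O`, in which N7 now bears a methyl group beside its oxygen.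

On geometries from B3LYP-D3(BJ)/def2-SVP throughout: electronic energies in the gas phase, with barriers from the minimum at the reactant end of the path. The barrier of this step: 76.8 kcal/mol at B3LYP/def2-SVP; 76.1 kcal/mol at B3LYP-D3(BJ)/def2-SVP; the move, -0.7 kcal/mol. Eight of ten of the 48 steps of its class computed alike show a move between -1.4 kcal/mol and 0.0 kcal/mol, with a median of -0.7 kcal/mol: this step lies inside that span. What to allow for on a next step of this class computed alike: 0.7 kcal/mol around the barrier at B3LYP/def2-SVP with the class's median added, as in eight of ten or more of these steps. On this step itself 76.8 kcal/mol with the median added gives 76.1 kcal/mol, 0.0 kcal/mol from the 76.1 kcal/mol at B3LYP-D3(BJ)/def2-SVP: within that allowance; without the median added the miss is 0.7 kcal/mol; this step is itself among the 48 steps counted.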